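Start with the two partners as drawn. In `C[S:8]Cc1c(F)c(F)c(F)c(F)c1F`, S8 carries a methyl group on one side and, on the other, a methylene that joins it to a benzene ring. Every ring carbon other than the one joined to that methylene bears a fluorine. In `C[CH2:7][Cl:3]`, C7 is a methylene that bears Cl3 and a methyl group. Neither partner carries a formal charge. The change as drawn is `C[S:8]Cc1c(F)c(F)c(F)c(F)c1F.C[CH2:7][Cl:3]>>C[S@+:8](Cc1c(F)c(F)c(F)c(F)c1F)[CH2:7]C.[Cl-:3]`. The step drawn here, read from left to right, is a bimolecular alkylation of a sulfide by an alkyl halide to a sulfonium salt. S8-C7 forms and C7-Cl3 breaks. The right-hand side shows a positive charge on S8, and Cl3 stands alone as the chloride anion.

From these structures one would expect the fluorinated ring to pull electron density away from S8 through the benzylic carbon. The forecaster reasoned that this would make S8 a weaker nucleophile than the sulfur of a plain dialkyl sulfide. Chloride should be a mediocre leaving group, and the methyl group on C7 should add a little hindrance. The forecaster argued that making ions from two neutral partners would cost energy. It concluded that all of this would push the barrier upward. The forecaster pictured the two bond changes as coupled and running together. With a weakened nucleophile and a poorer leaving group, the transition state should lie near the middle of the path. The forecaster expected a single stage, with no intermediate and no hidden second event behind the transition state.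

Now the calculation. Throughout, the level is B3LYP-D3(BJ)/ma-def2-SVP (with p functions on hydrogen) in a conductor-like polarizable continuum model of acetonitrile and the energies are given in electronic energy, unless something else is named; a barrier is counted from the complex of the two partners; the geometries were optimised in that medium too. The bond orders are of Wiberg's kind, in the IAO basis.

The atoms to look at are S8, C7 and Cl3. 23% into the stretch of the path in which the bonds change, the electronic energy at B3LYP-D3(BJ)/ma-def2-SVP (with p functions on hydrogen) in a conductor-like polarizable continuum model of acetonitrile stands at 15.7 kcal/mol above the complex of the two partners; S8-C7 is 2.78 Å long (bond order 0.13), C7-Cl3 is 2.19 Å long (0.70).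

Where does the transition state lie? The transition state comes at 49% of the stretch of the path in which the bonds change. The blind forecast that the transition state would be central holds: judged by how far the bond changes have come at the transition state, 49% on average (under 40% early, over 60% late), the transition state is central; the per cent of the stretch says where it lies on the way, which is another measure.

How high does that pass stand? The calculation gives a barrier of 27.8 kcal/mol in electronic energy above the complex of the two partners at ωB97M-V/def2-TZVP//B3LYP-D3(BJ)/ma-def2-SVP (with p functions on hydrogen) in a conductor-like polarizable continuum model of acetonitrile. Beside it stands a barrier of 20.2 kcal/mol in electronic energy above the complex of the two partners at B3LYP-D3(BJ)/ma-def2-SVP (with p functions on hydrogen) in a conductor-like polarizable continuum model of acetonitrile. The blind forecast of 30.0 kcal/mol for the barrier in electronic energy above the complex of the two partners at B3LYP-D3(BJ)/ma-def2-SVP (with p functions on hydrogen) in a conductor-like polarizable continuum model of acetonitrile was 9.8 kcal/mol too high.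

On the other side of the transition state, the bonds to watch are S8-C7 and C7-Cl3. 74% into the stretch of the path in which the bonds change, the electronic energy at B3LYP-D3(BJ)/ma-def2-SVP (with p functions on hydrogen) in a conductor-like polarizable continuum model of acetonitrile stands at 15.6 kcal/mol above the complex of the two partners; S8-C7 is 2.25 Å long (bond order 0.67), C7-Cl3 is 2.71 Å long (0.14). The point at 74% of that stretch is not the path's end: its energy stands 19.0 kcal/mol above the minimum at the product end of the path. The step has a -3.4 kcal/mol reaction energy in electronic energy between the minima at the two ends of the path at B3LYP-D3(BJ)/ma-def2-SVP (with p functions on hydrogen) in a conductor-like polarizable continuum model of acetonitrile.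

Do the two bonds change together or one after the other? The blind forecast that the two bonds would change together along the path is left without a verdict here.

And how many stages does the path have? The forecast that the path would run in one stage holds: the path has a single stage.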